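Which bonds have to be made and broken in `CC[C:9](=[C:2]=[O:3])[C:5](C)=[O:4].C[CH:6]=[O:8]>>CC[C:9]1=[C:5](C)[O:4][C@@H:6](C)[O:8][C:2]1=[O:3]`?

The step drawn here, read from left to right, is a [4+2] cycloaddition of an alpha-oxoketene with a carbonyl compound to a 1,3-dioxin-4-one.

Two bonds form, O4-C6 and C2-O8, and no atoms part company outright. The other changes lie in drawn double bonds: O4-C5 drops to a single bond, C9-C2 drops to a single bond, C6-O8 drops to a single bond, and C5-C9 rises to a double bond.

Which groups sit at these atoms? In the alpha-oxoketene `CC[C:9](=[C:2]=[O:3])[C:5](C)=[O:4]`, C9 is doubly bonded to C2, and C2 is doubly bonded to O3. C9 also bears an ethyl group and an acetyl group, whose carbonyl is C5 and O4, with a methyl group on C5. The carbonyl partner `C[CH:6]=[O:8]` is acetaldehyde, in which C6 bears a methyl group and a hydrogen and is doubly bonded to O8.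

What ring is drawn in the product? `CC[C:9]1=[C:5](C)[O:4][C@@H:6](C)[O:8][C:2]1=[O:3]` has a six-membered ring whose atoms are, in sequence, C9, C5, O4, C6, O8 and C2. O3 stands outside the ring as the carbonyl oxygen on C2. C6 is a stereocentre, drawn with one configuration.

Nothing was optimised in a solvent model: the gas-phase geometries are kept, and the energy in such a model is computed on them as they are; the zero of every barrier is the separated molecules; all barriers rest on electronic energies from B3LYP-D3(BJ)/def2-SVP.

From the gas phase to a conductor-like polarizable continuum model of acetonitrile this step's barrier goes from 2.1 kcal/mol to 5.0 kcal/mol, and the shift is +2.9 kcal/mol.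

Looking at all 86 counted steps of this class, the median shift of the barrier is +2.6 kcal/mol; eight of ten lie between +1.2 kcal/mol and +3.4 kcal/mol; this step belongs to those counted and lies within that span.

With a further step of the class in view, the estimate of the barrier in the conductor-like model of acetonitrile is the value in the gas phase plus 2.6 kcal/mol; the margin on that is 1.4 kcal/mol, the farthest that the span runs from its median; no error of a continuum model is in that margin, only the spread of the shift; the margin of this class is larger than half of its median shift (1.4 kcal/mol against 2.6 kcal/mol): in eight of ten counted steps the barrier shifts the same way, by +1.2 kcal/mol at one end and +3.4 kcal/mol at the other.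

For the step at hand, 2.1 kcal/mol plus 2.6 kcal/mol gives 4.7 kcal/mol; the calculation in the conductor-like model of acetonitrile gives 5.0 kcal/mol, and that leaves 0.3 kcal/mol, inside the margin; had nothing been added, 2.9 kcal/mol would lie between the two.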